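`Cl/[CH:11]=[CH:10]/[CH:2]=[CH:1]\[CH:6]=[CH:9]/[CH2:4]c1ccccc1`

Let us start with what stands on the board. C4 carries a phenyl ring and the hydrogen H4, and C11 at the other end of the chain carries a chlorine. Between them run C9, C6, C1, C2 and C10, and the chain holds three double bonds as drawn. We write the step out in full: `Cl/[CH:11]=[CH:10]/[CH:2]=[CH:1]\[CH:6]=[CH:9]/[CH2:4]c1ccccc1>>Cl[CH2:11]\[CH:10]=[CH:2]/[CH:1]=[CH:6]\[CH:9]=[CH:4]\c1ccccc1`.

As drawn, from left to right, this step is a [1,7]-sigmatropic hydrogen shift.

We can read the bond changes straight from the drawing. H4-C4 breaks and H4-C11 forms. C4-C9, C6-C1 and C2-C10 each rises to a double bond, while C9-C6, C1-C2 and C10-C11 each drops to a single bond.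

The forecaster pictured the chain wrapping into a helix to carry the hydrogen from one end to the other. It reasoned that bending the chain and weakening the H4-C4 bond should set the barrier. It expected the phenyl ring to delocalize partial radical or anionic character at C4 and lower the barrier. The forecaster thought that the chlorine should make C11 ready to accept the hydrogen. The forecaster argued that the product should gain conjugation between the ring and the chain. It reasoned that the product should give up the weak stabilization of a vinylic chlorine. The forecaster concluded that the reaction should run downhill.

Now for energies: the level is ωB97M-V/def2-TZVP//B3LYP-D3(BJ)/def2-SVP in the gas phase and the energies are given in electronic energy, unless something else is named; a barrier is counted from the reactant at its lowest located minimum. The calculation arrives at a barrier of 26.7 kcal/mol in electronic energy above the reactant at its lowest located minimum at ωB97M-V/def2-TZVP//B3LYP-D3(BJ)/def2-SVP in the gas phase. The blind forecast of 22.0 kcal/mol for the barrier in electronic energy above the reactant at its lowest located minimum at ωB97M-V/def2-TZVP//B3LYP-D3(BJ)/def2-SVP in the gas phase came out 4.7 kcal/mol too low.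

We ask next where the count begins. The count can also start elsewhere, and then we have a barrier of 22.0 kcal/mol in electronic energy above the minimum at the reactant end of the path at ωB97M-V/def2-TZVP//B3LYP-D3(BJ)/def2-SVP in the gas phase.

Now we hold the structures fixed and change the method: the barrier in electronic energy above the reactant at its lowest located minimum in the gas phase, always with the saddle point and the minima on both sides as optimised at B3LYP-D3(BJ)/def2-SVP, comes to 19.8 kcal/mol at B3LYP-D3(BJ)/def2-SVP, 24.5 kcal/mol at M06-2X/6-31G(d), 22.6 kcal/mol at ωB97X-D/def2-SVP, 24.7 kcal/mol at ωB97X-D/def2-TZVP and 26.7 kcal/mol at ωB97M-V/def2-TZVP. We take these one at a time against the method that made the geometries. Set against B3LYP-D3(BJ)/def2-SVP, M06-2X/6-31G(d)//B3LYP-D3(BJ)/def2-SVP raises the barrier, counted from the reactant at its lowest located minimum, by 4.7 kcal/mol, both in electronic energy in the gas phase. Moving along the board, set against B3LYP-D3(BJ)/def2-SVP, ωB97X-D/def2-SVP//B3LYP-D3(BJ)/def2-SVP raises the barrier, counted from the reactant at its lowest located minimum, by 2.8 kcal/mol, both in electronic energy in the gas phase, and set against B3LYP-D3(BJ)/def2-SVP, ωB97X-D/def2-TZVP//B3LYP-D3(BJ)/def2-SVP raises the barrier, counted from the reactant at its lowest located minimum, by 5.0 kcal/mol, both in electronic energy in the gas phase.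

Solvent comes last on the board. Going from the gas phase to a conductor-like polarizable continuum model of acetonitrile at B3LYP-D3(BJ)/def2-SVP, in electronic energy, moves the barrier, counted from the reactant at its lowest located minimum, by 0.4 kcal/mol, which counts as about the same, and going from the gas phase to the SMD (solvation model based on density) continuum model of acetonitrile at B3LYP-D3(BJ)/def2-SVP, in electronic energy, moves the barrier, counted from the reactant at its lowest located minimum, by 0.2 kcal/mol, which counts as about the same. Next, going from the gas phase to a conductor-like polarizable continuum model of toluene at B3LYP-D3(BJ)/def2-SVP, in electronic energy, moves the barrier, counted from the reactant at its lowest located minimum, by 0.2 kcal/mol, which counts as about the same, and going from the gas phase to the SMD (solvation model based on density) continuum model of toluene at B3LYP-D3(BJ)/def2-SVP, in electronic energy, moves the barrier, counted from the reactant at its lowest located minimum, by 0.0 kcal/mol, which counts as about the same.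

We end where the step leads. The path closes with a reaction energy in electronic energy between the minima at the two ends of the path at ωB97M-V/def2-TZVP//B3LYP-D3(BJ)/def2-SVP in the gas phase that comes to -2.9 kcal/mol. We also note a reaction energy in electronic energy between the minima at the two ends of the path at B3LYP-D3(BJ)/def2-SVP in the gas phase that comes to -4.4 kcal/mol. The two sides give a reaction energy in electronic energy between the separate, relaxed molecules of the two sides at ωB97M-V/def2-TZVP//B3LYP-D3(BJ)/def2-SVP in the gas phase that comes to -2.4 kcal/mol. The blind forecast of -5.0 kcal/mol for the reaction energy in electronic energy between the separate, relaxed molecules of the two sides at ωB97M-V/def2-TZVP//B3LYP-D3(BJ)/def2-SVP in the gas phase came out 2.6 kcal/mol too low.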